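The formyl member: `Fc1ccc([C:8]#[N+:2][O-:7])cc1.C/[CH:3]=[CH:6]/C=O>>C[C@H:3]1[O:7][N:2]=[C:8](c2ccc(F)cc2)[C@@H:6]1C=O`.

The methyl member: `Fc1ccc([C:8]#[N+:2][O-:7])cc1.C/[CH:6]=[CH:3]/C>>C[C@@H:6]1[C:8](c2ccc(F)cc2)=[N:2][O:7][C@H:3]1C`.

As drawn, from left to right, either reaction is a 1,3-dipolar cycloaddition of a nitrile oxide to an alkene.

What stays the same in both reactions is the nitrile oxide: a para-fluorophenyl ring on C8, with C8 triple-bonded to N2 and N2 bonded to O7. It is drawn with a plus charge on N2 and a minus charge on O7. The partner is a trans alkene in both reactions, and C3 carries a methyl group in both. Two bonds form: C8-C6 and O7-C3. No bond is drawn as breaking. C6-C3 drops to a single bond, and C8-N2 is drawn triple in the nitrile oxide and double in the product.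

The one group that is changed sits on C6, an atom that takes on one of the new bonds: the formyl member has a formyl group there, and the methyl member has a methyl group there. The alkene of the formyl member is an unsaturated aldehyde of four carbons, with its carbonyl carbon bonded straight to C6. The alkene of the methyl member is a hydrocarbon of four carbons, with a methyl group on each alkene carbon.

Each product is a five-membered ring of O7, N2, C8, C6 and C3, with no formal charges. The aryl ring stays on C8, and the group on C6, formyl or methyl, ends up on the ring carbon next to C8.

Both members' barriers are counted from the separated molecules; each structure is the one optimised at B3LYP-D3(BJ)/def2-SVP, whatever the level of its energy; all barriers here are electronic energies in the gas phase; two barriers that lie 1.0 kcal/mol or less apart count as too close to call. At B3LYP-D3(BJ)/def2-SVP, the formyl member has a barrier of 5.4 kcal/mol and the methyl member one of 9.9 kcal/mol: the two lie 4.5 kcal/mol apart, and the formyl member has the lower barrier. The barriers at ωB97M-V/def2-TZVP are 10.3 kcal/mol for the formyl member and 14.7 kcal/mol for the methyl member; between the two lies a gap of 4.4 kcal/mol, the formyl member being the lower. From B3LYP-D3(BJ)/def2-SVP to ωB97M-V/def2-TZVP the formyl member's barrier moves by +4.9 kcal/mol and the methyl member's by +4.8 kcal/mol; with its sign, as the methyl member's barrier less the formyl member's, the gap reads +4.5 kcal/mol and then +4.4 kcal/mol: a move of 0.1 kcal/mol. With 781 pairs of 884 reactions of this class counted, by size, the median move is 4.8 kcal/mol for a barrier and 0.3 kcal/mol for a gap, and eight gaps of ten move by 0.6 kcal/mol or less; counted over the 445 pairs whose gap is called at B3LYP-D3(BJ)/def2-SVP: the same order at ωB97M-V/def2-TZVP in 409, the other order in none, too close to call in 36; the count takes in this pair too. For a further pair of this class, the gap at ωB97M-V/def2-TZVP is estimated as the gap at B3LYP-D3(BJ)/def2-SVP, plus or minus 0.6 kcal/mol in eight cases of ten; a barrier by itself moves by 4.8 kcal/mol in the median, at least twice as far as a gap (0.3 kcal/mol); what is counted is what the change of level does to a pair's gap, not the error of either level. The gap of this pair moves by 0.1 kcal/mol, which lies within the 0.6 kcal/mol that covers eight cases of ten; the order of the two holds, with the formyl member the lower at B3LYP-D3(BJ)/def2-SVP as at ωB97M-V/def2-TZVP.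

How often such an estimate holds was counted on some computed cases of the class; for further cases it may hold less often.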